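`N#CC[N:3]=[N+:8]=[N-:7].C[Si](C)(C)[C:4]#[CH:6]`

As drawn, the azide nitrogen N3 bears a cyanomethyl group, a methylene carbon that links it to a cyano group, and the alkyne carbon C4 bears a trimethylsilyl group, while its partner C6 bears hydrogen: `N#CC[N:3]=[N+:8]=[N-:7].C[Si](C)(C)[C:4]#[CH:6]>>C[Si](C)(C)[c:4]1[n:3](CC#N)[n:8][n:7][cH:6]1`. As drawn, from left to right, this step is a 1,3-dipolar cycloaddition of an azide to an alkyne. In the azide `N#CC[N:3]=[N+:8]=[N-:7]`, three nitrogens form a chain N3, N8, N7, with the formal positive charge on N8 and the formal negative charge on N7. The alkyne `[CH:6]#[C:4][Si](C)(C)C` offers the triple bond C4-C6. Two bonds form, N3-C4 between the substituted nitrogen and the silylated carbon, and N7-C6 between the unsubstituted end of the azide and the carbon bearing hydrogen. The C4-C6 triple bond becomes a ring bond of the product `C[Si](C)(C)[c:4]1[cH:6][n:7][n:8][n:3]1CC#N`. That product holds a new five-membered ring of three nitrogens and two carbons. On this triazole ring the cyanomethyl group and the trimethylsilyl group stand on neighbouring atoms, N3 and C4. Gas phase, electronic energies, barriers from the separated molecules; the geometries come from B3LYP-D3(BJ)/def2-SVP. This step's barrier is 20.7 kcal/mol at M06-2X/def2-TZVP and 17.9 kcal/mol at ωB97M-V/def2-TZVP: it moves by -2.8 kcal/mol. Of its class 170 steps are computed alike: for them that move has a median of -2.7 kcal/mol, and eight of ten lie between -3.2 kcal/mol and -2.3 kcal/mol: this step lies inside that span. The barrier at ωB97M-V/def2-TZVP of a next step computed alike is estimated by its barrier at M06-2X/def2-TZVP with the class's median added, give or take 0.5 kcal/mol: eight of ten or more of the counted steps lay inside. With nothing added this step's barriers at M06-2X/def2-TZVP and at ωB97M-V/def2-TZVP lie 2.8 kcal/mol apart; the sum with the median, 18.0 kcal/mol, is 0.1 kcal/mol off, within the allowance. The 170 steps counted include this step.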